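Let's start with what sits around the reacting atoms in `C/[CH:8]=[N+:2](/C)[O-:3].C[C:1](C1OCCO1)=[CH2:5]>>C[C@H:8]1[N:2](C)[O:3][C@@:1](C)(C2OCCO2)[CH2:5]1`. On the left, C8 carries a methyl group and one hydrogen, N2 carries a methyl group and the formal positive charge, and O3 carries the formal negative charge. In the alkene, C1 bears a methyl group and a cyclic acetal group, while C5 is a plain methylene end. What has to change? Two bonds form, C8-C5 and O3-C1, while C8-N2 drops to a single bond and C5-C1 drops to a single bond. The product `C[C@@H]1C[C@](C)(C2OCCO2)ON1C` holds a new five-membered ring with nitrogen and oxygen side by side.

The step drawn here, read from left to right, is a 1,3-dipolar cycloaddition of a nitrone to an alkene.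

What would you expect from the structures alone? The forecaster reasoned that the alkyl groups on the nitrone and the lack of a strongly polarizing group on the alkene would keep the frontier-orbital gap from being small. It reasoned that forming the quaternary centre at C1 would cost energy and that eclipsing in the new ring would add to that cost. The forecaster argued that two strong sigma bonds replacing two weaker pi bonds should put the product clearly below the reactants. It expected dispersion to add attraction from close contacts in the product.

So how high is the barrier? For the numbers from here on, unless the sentence names something else, read every energy as electronic energy at ωB97M-V/def2-TZVP on geometries from B3LYP-D3(BJ)/def2-SVP in the gas phase and every barrier as measured from the separated molecules. The calculation gives a barrier of 14.2 kcal/mol at ωB97M-V/def2-TZVP//B3LYP-D3(BJ)/def2-SVP in the gas phase, in electronic energy, above the separated molecules. The blind forecast of 17.0 kcal/mol for the barrier in electronic energy above the separated molecules at ωB97M-V/def2-TZVP//B3LYP-D3(BJ)/def2-SVP in the gas phase came out 2.8 kcal/mol too high.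

But which energy do you mean by "the barrier"? Add the zero-point term and you arrive at a barrier of 15.9 kcal/mol at ωB97M-V/def2-TZVP//B3LYP-D3(BJ)/def2-SVP in the gas phase, in electronic energy with zero-point energy, above the separated molecules. Enthalpy comes next, with a barrier of 15.1 kcal/mol at ωB97M-V/def2-TZVP//B3LYP-D3(BJ)/def2-SVP in the gas phase, in enthalpy, above the separated molecules. The free energy brings a barrier of 29.8 kcal/mol at ωB97M-V/def2-TZVP//B3LYP-D3(BJ)/def2-SVP in the gas phase, in free energy (harmonic, 1 atm), above the separated molecules. Treat the low modes after Grimme and you have a barrier of 30.0 kcal/mol at ωB97M-V/def2-TZVP//B3LYP-D3(BJ)/def2-SVP in the gas phase, in free energy (low modes after Grimme, 1 atm), above the separated molecules.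

The standard state of a free energy for dissolved species is the reference concentration at which every molecule is counted, in place of a reference pressure for a gas. Switch to that state and the harmonic treatment gives a barrier of 27.9 kcal/mol at ωB97M-V/def2-TZVP//B3LYP-D3(BJ)/def2-SVP in the gas phase, in free energy (harmonic, 1 M), above the separated molecules. The Grimme treatment gives a barrier of 28.1 kcal/mol at ωB97M-V/def2-TZVP//B3LYP-D3(BJ)/def2-SVP in the gas phase, in free energy (low modes after Grimme, 1 M), above the separated molecules.

And where do you start counting? Everything so far began at the separated molecules. The two partners also form a complex, and that minimum offers a barrier of 21.8 kcal/mol at ωB97M-V/def2-TZVP//B3LYP-D3(BJ)/def2-SVP in the gas phase, in electronic energy, above the complex of the two partners. In free energy, the same start offers a barrier of 23.9 kcal/mol at ωB97M-V/def2-TZVP//B3LYP-D3(BJ)/def2-SVP in the gas phase, in free energy (low modes after Grimme, 1 atm), above the complex of the two partners.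

Where does the step lead? The path has a reaction energy of -25.6 kcal/mol at ωB97M-V/def2-TZVP//B3LYP-D3(BJ)/def2-SVP in the gas phase, in electronic energy, between the minima at the two ends of the path. The step has a reaction energy of -36.7 kcal/mol at ωB97M-V/def2-TZVP//B3LYP-D3(BJ)/def2-SVP in the gas phase, in electronic energy, between the separate, relaxed molecules of the two sides. The blind forecast of -30.0 kcal/mol for the reaction energy in electronic energy between the separate, relaxed molecules of the two sides at ωB97M-V/def2-TZVP//B3LYP-D3(BJ)/def2-SVP in the gas phase came out 6.7 kcal/mol too high.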